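Five reacting atoms form a ring at the saddle point, and every bond that changes in this step lies among them. The starting structure is `[NH+]1=[N:6][NH:7][CH2:3][CH-:2]1`: a carbon with a formal negative charge, C2, joined to the methylene carbon C3, which is joined to N7, which is joined to N6; an unlabelled nitrogen with a formal positive charge links N6 back to C2.

What has to happen to reach `[H]/[N:7]=[N:6]\N[CH:2]=[CH2:3]`? The bond C3-N7 breaks, and the cycle opens into a chain. C2-C3 rises to a double bond, leaving a vinyl group on the unlabelled nitrogen. N6-N7 rises to a double bond as well, with N7 keeping its hydrogen at the end of the chain, while the double bond between N6 and the unlabelled nitrogen drops to a single bond. The formal charges of the starting structure are gone in the drawn product.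

Where do the structures come from? The saddle point and the minima on both sides of it were optimised at B3LYP-D3(BJ)/def2-SVP in the gas phase; every other level named below is a single point on those structures. Two things are open: how high is the climb, and how does its number differ among these levels?

An energy needs its convention before it is quoted: barriers are counted from the minimum at the reactant end of the path; unless something else is named they are given in electronic energy, in the gas phase, at B3LYP-D3(BJ)/def2-SVP.

What does leaving out the dispersion term do, with the basis set kept? In electronic energy in the gas phase, the change from B3LYP-D3(BJ)/def2-SVP to B3LYP/def2-SVP//B3LYP-D3(BJ)/def2-SVP moves the barrier, counted from the minimum at the reactant end of the path, by 0.4 kcal/mol, which counts as about the same.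

What does the next level do? In electronic energy in the gas phase, the change from B3LYP-D3(BJ)/def2-SVP to M06-2X/def2-TZVP//B3LYP-D3(BJ)/def2-SVP moves the barrier, counted from the minimum at the reactant end of the path, by 0.8 kcal/mol, which counts as about the same.

And the remaining level? In electronic energy in the gas phase, the change from B3LYP-D3(BJ)/def2-SVP to ωB97M-V/def2-TZVP//B3LYP-D3(BJ)/def2-SVP moves the barrier, counted from the minimum at the reactant end of the path, by 0.9 kcal/mol, which counts as about the same.

How high, then, is the barrier itself in each case? For the opening of the cycle, keeping the structures of the saddle point and of the minima on both sides as B3LYP-D3(BJ)/def2-SVP gave them, the barrier in electronic energy above the minimum at the reactant end of the path in the gas phase is 31.0 kcal/mol at B3LYP-D3(BJ)/def2-SVP, 31.4 kcal/mol at B3LYP/def2-SVP, 31.8 kcal/mol at M06-2X/def2-TZVP and 31.8 kcal/mol at ωB97M-V/def2-TZVP.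

What lies at the other end of the path? At the level of the structures the computed result is a reaction energy of -12.0 kcal/mol in electronic energy between the minima at the two ends of the path at B3LYP-D3(BJ)/def2-SVP in the gas phase. Next in the same order stands a reaction energy of -11.9 kcal/mol in electronic energy between the minima at the two ends of the path at B3LYP/def2-SVP//B3LYP-D3(BJ)/def2-SVP in the gas phase. Then comes a reaction energy of -14.0 kcal/mol in electronic energy between the minima at the two ends of the path at M06-2X/def2-TZVP//B3LYP-D3(BJ)/def2-SVP in the gas phase. The series closes with a reaction energy of -13.6 kcal/mol in electronic energy between the minima at the two ends of the path at ωB97M-V/def2-TZVP//B3LYP-D3(BJ)/def2-SVP in the gas phase.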